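In `COC(=O)[c:2]1c(=O)o[cH:1][cH:7][cH:5]1.Cl[CH:9]=[CH2:4]>>COC(=O)[C@@:2]12C(=O)O[C@@H:1]([CH:7]=[CH:5]1)[C@H:9](Cl)[CH2:4]2`, the bonds C2-C4 and C1-C9 have to be made and none has to be broken: where does the barrier of this step stand among steps of its class?

The step drawn here, read from left to right, is a Diels-Alder reaction of a 2-pyrone with an alkene.

The pyrone `COC(=O)[c:2]1[cH:5][cH:7][cH:1]oc1=O` is a six-membered lactone ring made up of the ring oxygen, the lactone carbonyl carbon and the carbons C2, C5, C7 and C1. C2 is bonded to the lactone carbonyl carbon and bears a methyl ester group. C1 is bonded to the ring oxygen and bears one hydrogen. C5 and C7, each with one hydrogen, link C2 to C1. In the alkene `[CH2:4]=[CH:9]Cl`, C9 bears the chlorine and one hydrogen, and C4 is a methylene end. The new bonds pair the ester-bearing C2 with the methylene end C4 and the oxygen-bearing C1 with the chlorine-bearing C9. The C4-C9 bond drops to a single bond, as do C2-C5 and C7-C1, and the C5-C7 bond rises to a double bond. In the product `COC(=O)[C@:2]12[CH:5]=[CH:7][C@H:1](OC1=O)[C@H:9](Cl)[CH2:4]2`, a new six-membered carbon ring is spanned by the lactone bridge, C2 bears four carbon neighbours, and C1 bears the ring oxygen.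

Both barriers are electronic energies in the gas phase, counted from the separated molecules, on geometries from B3LYP-D3(BJ)/def2-SVP. From B3LYP/def2-SVP to B3LYP-D3(BJ)/def2-SVP this step's barrier goes from 28.2 kcal/mol to 17.8 kcal/mol: by -10.4 kcal/mol. Of its class 180 steps are computed alike: for them that move has a median of -12.4 kcal/mol, and eight of ten lie between -13.5 kcal/mol and -11.0 kcal/mol: this step lies over the upper end of that span. The barrier at B3LYP-D3(BJ)/def2-SVP of a next step computed alike is estimated by its barrier at B3LYP/def2-SVP with the class's median added, give or take 1.4 kcal/mol: the sum lay that near in eight of ten or more of the steps counted. Taken as it is, this step's barrier at B3LYP/def2-SVP misses the one at B3LYP-D3(BJ)/def2-SVP by 10.4 kcal/mol; the sum with the median, 15.8 kcal/mol, is 2.0 kcal/mol off, outside the allowance. None of the 180 steps counted is this step.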